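In the reactant `C=[C:2]([O:8]C)[CH2:5][C:3](=C)N` a methylene carbon, C5, links two substituted alkene carbons. C2 carries a terminal methylene group and the methoxy oxygen O8. C3 carries a terminal methylene group and an amino group. The products are the allene `C=[C:2]=[CH2:5]` and `C=[C:3](N)[O:8]C`. Reading one side against the other, C3-O8 forms, C5-C3 breaks and C2-O8 breaks, while C5-C2 rises to a double bond. The reacting atoms O8, C2, C5 and C3 make up a ring of four atoms at the transition state, so the methoxy group passes from one alkene carbon to the other as the carbon chain is cut.

From the structures alone, the forecaster reasoned that a four-centre shift of this kind would carry a large barrier. It reasoned further that exchanging a carbon-carbon single bond for a π bond of a cumulated system should cost energy, and that this should push the transition state toward the product side. The forecaster thought that the amino group would leave C3 open to attack by the lone pairs of O8. Oxygen was therefore expected to reach C3 while still attached to C2, since the forecaster judged that releasing C2 at the outset would leave an unstabilised cation. Transfer of oxygen followed by carbon-carbon cleavage was expected to give the path two stages over one saddle point.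

Two conventions are needed to follow the computed path: the level is B3LYP-D3(BJ)/def2-SVP in the gas phase and the energies are given in electronic energy, unless something else is named; a barrier is counted from the minimum at the reactant end of the path. Likewise, by bond order is meant the Wiberg bond order in the IAO basis.

The place to start is the opening of the stretch, with attention to the distance from O8 to C3 and to the bond holding C3 to the methylene bridge: at 3% of the stretch of the path in which the bonds change the electronic energy at B3LYP-D3(BJ)/def2-SVP in the gas phase is 47.3 kcal/mol above the minimum at the reactant end of the path, with C3-O8 at 2.15 Å (bond order 0.04), C5-C3 at 1.80 Å (0.90), C2-O8 at 1.35 Å (1.03). The next thing to look at is the top of the profile and the same three contacts around the four-membered ring. There, at 51% of that stretch the energy is 95.6 kcal/mol, with C3-O8 at 1.66 Å (bond order 0.57), C5-C3 at 2.36 Å (0.23), C2-O8 at 1.49 Å (0.80). As for the location of the saddle point, the transition state comes at 51% of the stretch of the path in which the bonds change. On that position, the blind forecast that the transition state would be late does not hold: judged by how far the bond changes have come, the transition state is central.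

How high is the summit? The path's own level yields a barrier of 95.6 kcal/mol in electronic energy above the minimum at the reactant end of the path at B3LYP-D3(BJ)/def2-SVP in the gas phase. A single-point energy on the same geometries leads to a barrier of 99.2 kcal/mol in electronic energy above the minimum at the reactant end of the path at ωB97M-V/def2-TZVP//B3LYP-D3(BJ)/def2-SVP in the gas phase. The blind forecast of 45.0 kcal/mol for the barrier in electronic energy above the minimum at the reactant end of the path at B3LYP-D3(BJ)/def2-SVP in the gas phase came out 50.6 kcal/mol too low.

What remains is the sequence of the bond changes. Each bond has its own midpoint on the path: C5-C3 is half changed at 34% of the stretch of the path in which the bonds change, C3-O8 is half changed at 47% of that stretch, and C2-O8 is half changed at 70% of that stretch. For the two bonds that break, along the path C2-O8 lags behind C5-C3. The forecast that transfer of oxygen would come before carbon-carbon cleavage therefore does not hold. Concerning the two bonds to oxygen, the blind forecast that C3-O8 would change before C2-O8 along the path has the numbers leaning in its favour: they put C3-O8 ahead, though not by enough on every measure for a firm call. Regarding the profile as a whole, the forecast that the path would run in two stages does not hold: the path runs in one stage.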